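Start with the two molecules as drawn. The first, `C[N-:5][N+:3]#[C:1]C(F)(F)F`, offers a chain of three reacting atoms. C1 carries the trifluoromethyl group, N3 stands in the middle with the formal positive charge and no substituent, and N5 carries a methyl group and the formal negative charge. The second, `CO/[CH:7]=[CH:9]/C`, has one carbon-carbon double bond, between C7 and C9. C7 carries the methoxy group and a hydrogen, while C9 carries a methyl group and a hydrogen. Each end of the chain can reach either end of the double bond, and the two ends of that double bond carry different groups, so two different rings can come from the same pair.

On one path C1 bonds to the methoxy-bearing carbon C7, and N5 bonds to C9: `C[N-:5][N+:3]#[C:1]C(F)(F)F.CO/[CH:7]=[CH:9]/C>>CO[C@@H:7]1[C:1](C(F)(F)F)=[N:3][N:5](C)[C@H:9]1C`. This is the methoxy-bearing carbon at carbon path. On the other path C1 bonds to C9, and N5 bonds to C7: `C[N-:5][N+:3]#[C:1]C(F)(F)F.CO/[CH:7]=[CH:9]/C>>CO[C@@H:7]1[N:5](C)[N:3]=[C:1](C(F)(F)F)[C@H:9]1C`. This is the methoxy-bearing carbon at nitrogen path. Each drawn product has a ring of five atoms, two nitrogens and three carbons. C1 and N3 are joined by a double bond in both products, and C7-C9 drops to a single bond.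

The forecaster reasoned that the trifluoromethyl group would make C1 the electrophilic end of the chain, with N5 as the nucleophilic end. The forecaster reasoned that the methoxy group would make C9 the nucleophilic alkene carbon and leave C7 as the electron-poor end. It argued that pairing C9 with C1 and C7 with N5 would put a nucleophilic end opposite an electrophilic end at both new bonds. The forecaster expected that the rival pairing would be mismatched and would lose the help of the oxygen. The forecaster expected that the methoxy-bearing carbon at nitrogen path would have the lower barrier, and it guessed a size for that gap.

What follows is electronic energy at ωB97M-V/def2-TZVP on geometries from B3LYP-D3(BJ)/def2-SVP in the gas phase wherever nothing else is named, with each barrier counted from the separated molecules. Concerning the direction of the fork, the blind forecast that the methoxy-bearing carbon at nitrogen path would have the lower barrier holds: the barrier in electronic energy above the separated molecules at ωB97M-V/def2-TZVP//B3LYP-D3(BJ)/def2-SVP in the gas phase on the methoxy-bearing carbon at nitrogen path, 6.3 kcal/mol, is lower than that on the methoxy-bearing carbon at carbon path, 8.8 kcal/mol. The blind forecast of 4.0 kcal/mol for the gap by which the methoxy-bearing carbon at nitrogen path would lie below the other, both barriers taken in electronic energy above the separated molecules at ωB97M-V/def2-TZVP//B3LYP-D3(BJ)/def2-SVP in the gas phase, came out 1.5 kcal/mol too large, which counts as a hit.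

Now for what the two saddle points look like. Both paths pass through a transition state in which the reacting atoms form a ring of five atoms, and the two forming bonds are the thing to look at on each. Bond orders are Wiberg bond orders in the IAO basis, at B3LYP-D3(BJ)/def2-SVP. On the path that brings C1 to C7, the optimised structure has lengths of 2.41 Å for C1-C7 and 2.34 Å for N5-C9 at the transition state of the methoxy-bearing carbon at carbon path. Here C1-C7 stands at 23% of its change in bond order, and N5-C9 stands at 24% of its change in bond order. At the transition state of the methoxy-bearing carbon at carbon path, N5-C9 and C1-C7 are about equally far along. Turning to the path that brings C1 to C9, the calculation has lengths of 2.27 Å for C1-C9 and 2.77 Å for N5-C7 at the transition state of the methoxy-bearing carbon at nitrogen path. In this structure C1-C9 stands at 25% of its change in bond order, and N5-C7 stands at 10% of its change in bond order. As for where each saddle point stands between the two molecules and the ring, the transition state is early in both paths.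

With both structures described, back to the fork. The methoxy-bearing carbon at nitrogen path is favoured over the methoxy-bearing carbon at carbon path, of the paths computed. In one figure, the barrier in electronic energy above the separated molecules at ωB97M-V/def2-TZVP//B3LYP-D3(BJ)/def2-SVP in the gas phase of the methoxy-bearing carbon at carbon path lies 2.5 kcal/mol above that of the methoxy-bearing carbon at nitrogen path.

Beyond the saddle points lie the two products, `CO[C@@H]1C(C(F)(F)F)=NN(C)[C@H]1C` and `CO[C@H]1[C@H](C)C(C(F)(F)F)=NN1C`. For these two rings, the reaction energy in electronic energy between the separate, relaxed molecules of the two sides at ωB97M-V/def2-TZVP//B3LYP-D3(BJ)/def2-SVP in the gas phase on the methoxy-bearing carbon at nitrogen path, -75.5 kcal/mol, is lower than that on the methoxy-bearing carbon at carbon path, -70.8 kcal/mol. For a second reading of the same two saddle points, the barrier in electronic energy above the separated molecules at B3LYP-D3(BJ)/def2-SVP in the gas phase on the methoxy-bearing carbon at nitrogen path, 0.2 kcal/mol, is lower than that on the methoxy-bearing carbon at carbon path, 3.6 kcal/mol.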